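`CC(C)(C)[CH:7]1[CH2:9][C:4](=O)[CH2:8]1>>CC(C)(C)[CH:7]=[CH2:8].O=[C:4]=[CH2:9]`

`Cc1ccc([CH:7]2[CH2:9][C:4](=O)[CH2:8]2)cc1>>Cc1ccc([CH:7]=[CH2:8])cc1.O=[C:4]=[CH2:9]`

The pair shown is made of two reactions of a single class: from left to right as drawn, a [2+2] cycloreversion of a cyclobutanone to a ketene and an alkene each time.

The one change between the two structures is the group on C7: a tert-butyl group in the tert-butyl member, a 4-methylphenyl group in the 4-methylphenyl member. The tert-butyl member joins C7 to the quaternary carbon of its group, and the 4-methylphenyl member joins C7 to a carbon of the benzene ring, with the methyl group para to that carbon.

The left-hand side of each reaction holds one molecule, a cyclobutanone. Its four-membered ring runs from the carbonyl carbon C4 to C9, on to C7, on to C8 and back to C4. The right-hand side holds two molecules: ketene, made up of C4, its oxygen and C9, and an alkene made up of C7 and C8 with the group still attached.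

For both members, C9-C7 breaks and C8-C4 breaks, and the ring is gone. C9-C4 rises to a double bond, and C7-C8 rises to a double bond. C7 is one of the atoms whose bonds change, and the group sits directly on it on each side: on a ring carbon at the left, on an alkene carbon at the right.

The level B3LYP-D3(BJ)/def2-SVP and the gas phase are common to the four reaction energies; lower means further towards the negative; at 1.0 kcal/mol or less apart, two reaction energies are too close to call; reactants and products keep the structures optimised at B3LYP-D3(BJ)/def2-SVP, where their harmonic frequencies are computed as well; for both members the reaction energy is taken between the separate, relaxed molecules of the two sides, right-hand side less left-hand side; in the free energies the temperature is 298.15 K and each molecule is an ideal gas at 1 atm; both reactions split one molecule into two; the entropy gained with the new free motion enters only the free energy, with a minus sign.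

The tert-butyl member has a reaction energy of 27.0 kcal/mol in electronic energy, the 4-methylphenyl member one of 23.7 kcal/mol; the 4-methylphenyl member's reaction energy is the lower of the two, by 3.3 kcal/mol.

In free energy the tert-butyl member shows a reaction energy of 10.6 kcal/mol, the 4-methylphenyl member one of 8.0 kcal/mol; the two differ by 2.6 kcal/mol, with the 4-methylphenyl member the lower.

Subtracting the tert-butyl member's reaction energy from the 4-methylphenyl member's gives the energy of a formal exchange: the 4-methylphenyl member's reaction forwards, the tert-butyl member's backwards.

As the kind of energy changes, the tert-butyl member's reaction energy shifts by -16.4 kcal/mol, the 4-methylphenyl member's by -15.7 kcal/mol: the difference goes from -3.3 kcal/mol to -2.6 kcal/mol, a change of 0.7 kcal/mol.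

For 49 pairs from 48 reactions of the class, by size, reaction energies shift by 16.2 kcal/mol in the median and differences change by 0.4 kcal/mol; eight in ten differences change by no more than 0.7 kcal/mol; 38 pairs can be ranked in electronic energy, and in free energy the ranking is unchanged in 38, reversed in none and lost, as too close, in none; that count includes this pair.

Looking ahead to the next pair of this class, take the difference as it stands in electronic energy and use that value in free energy: eight pairs out of ten stay within 0.7 kcal/mol; the ranking is kept in 38 of 38 ranked pairs; one reaction energy alone shifts by 16.2 kcal/mol in the median, at least double the 0.4 kcal/mol of a difference; the counts compare one setting with the other and give no verdict on the harmonic treatment.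

This pair: a change of 0.7 kcal/mol in the difference, within the 0.7 kcal/mol that covers eight pairs in ten; in electronic energy as in free energy, the lower reaction energy belongs to the 4-methylphenyl member.

How often such an estimate holds was counted on some computed cases of the class; for further cases it may hold less often.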